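At the reactant end of the path, before any bond has started to change, there is one molecule: a silyl enol ether built on a cyclopentene ring. Its ring holds five carbon atoms and one carbon-carbon double bond, and a trimethylsilyloxy group stands on one of the two alkene carbons. The step as drawn, with its labels, runs `C[Si](C)(C)O[C:6]1=[CH:8][CH2:1]C[CH2:9]1>>C[Si](C)(C)O[C:6]1=[CH:9]C[CH:1]=[CH:8]1.[H][H]`. The step drawn here, read from left to right, is a loss of dihydrogen from a five-membered ring (a 1,4-elimination across the ring).

Take the reactant atom by atom. C6 and C8 are the alkene carbons. C6 bears the oxygen of the trimethylsilyloxy group, and that oxygen is bonded to a silicon atom with three methyl groups. C8 bears one hydrogen and is bonded to C1. C1 is a methylene carbon, and H1 is one of its two hydrogens. C9 is a methylene carbon too, bonded to C6, and H9 is one of its two hydrogens. A third methylene carbon, unlabelled, lies between C1 and C9 and completes the ring.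

The two hydrogens that leave therefore sit on carbons that share this unlabelled neighbour. C1 and C9 bear nothing beyond hydrogens and ring carbons. Their surroundings differ on the other side: C9 stands next to C6, the carbon with the oxygen group, and C1 stands next to C8, the carbon with a single hydrogen.

Between the two ends of the path, one bond forms: H1-H9 is the new bond, and the two hydrogens leave as dihydrogen. Two bonds break: H1-C1 and C9-H9. In the ring, C1-C8 rises to a double bond, C6-C9 rises to a double bond, and C8-C6 drops to a single bond. All of this is drawn in the same step.

The product ring is a cyclopentadiene: the same five carbon atoms, now with two double bonds. C1 and C9 each keep one hydrogen, C8 keeps its hydrogen, and the unlabelled methylene carbon keeps both of its hydrogens and still lies between C1 and C9. The trimethylsilyloxy group stays on C6, with its carbon-oxygen bond and its oxygen-silicon bond drawn alike on both sides.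

At B3LYP-D3(BJ)/def2-SVP in the gas phase: electronic energies, counted from the minimum at the reactant end of the path; a bond's progress is the share made of its change in Wiberg bond order between the path's two ends. The step has a barrier of 60.8 kcal/mol and a reaction energy of +30.5 kcal/mol. At the saddle point H1-H9 measures 1.00 Å (bond order 0.48), H1-C1 measures 1.58 Å (bond order 0.40) and C9-H9 measures 1.56 Å (bond order 0.40). There the three forming and breaking bonds have come 54% of their way on the mean; in its class, 128 steps computed alike, the median is 47% and eight of ten lie between 45% and 55%: this step lies at the upper edge of that span, within a point of its end. Of these steps the half with a reaction energy of +10.1 kcal/mol or under has its saddle points at a median of 45%, the other half at 48%: in this class the bonds have come less far at the saddle points of the less uphill steps; this step is of the more uphill half. Beside two other classes computed alike, from the most downhill on, each with its median reaction energy and the median of how far the bonds have come at its saddle points: 57 steps of the kind a 1,3-dipolar cycloaddition of an azomethine imine to an alkyne: -58.7 kcal/mol, 24%; 37 steps of the kind a transfer of two hydrogens from formic acid to an imine, drawn as one step: -17.3 kcal/mol, 50%; this step's own class, 128 steps: +10.1 kcal/mol, 47%. Eight of ten or more of the steps of this step's class keep within 8 points of its median; allow for as much on a next step of the class; less far the less uphill that next step is.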